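The bonds that have to be broken in `C[C:3]1=[C:6](c2ccc(Br)cc2)[CH2:8][C:1](=[O:7])[CH2:2]1>>C[C:3]([C:6](c1ccc(Br)cc1)=[CH2:8])=[CH2:2].[C-:1]#[O+:7]` are C8-C1 and C2-C1, the two bonds that hold the carbonyl carbon C1 in its ring. Neither product holds a bond between atoms that were unbonded in the reactant.

As drawn, from left to right, this step is a cheletropic loss of carbon monoxide from a cyclic ketone to a diene.

The reactant `CC1=C(c2ccc(Br)cc2)CC(=O)C1` is a five-membered ring with one carbonyl group and one carbon-carbon double bond. Read round the ring by its labels, `C[C:3]1=[C:6](c2ccc(Br)cc2)[CH2:8][C:1](=[O:7])[CH2:2]1` runs from the carbonyl carbon C1 through the methylene carbon C2 to C3, across the ring double bond to C6, and through the methylene carbon C8 back to C1. C1 carries O7 and otherwise only its two ring neighbours, C2 and C8. Each of those neighbours bears two hydrogens and keeps them in the product, for no hydrogen moves in this step.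

The groups stand on the two alkene carbons of the ring, next to the carbons that lose C1. C3 bears a methyl group. C6 bears a para-bromophenyl group, with the bromine opposite the aryl carbon attached to C6. The two methylene carbons therefore have different neighbours as drawn: C2 is joined to the methyl-bearing C3, and C8 to the aryl-bearing C6.

Six bonds are touched in all: two break, and four change their order. C8-C6 rises to a double bond, and C3-C2 rises to a double bond, while C6-C3 drops to a single bond. The diene `[CH2:2]=[C:3](C)[C:6](=[CH2:8])c1ccc(Br)cc1` has C2 and C8 as its two methylene ends, with the methyl group still on C3 and the bromophenyl group still on C6. C1 leaves with O7 alone as carbon monoxide, `[C-:1]#[O+:7]`. The ketone has C1-O7 as a double bond, and carbon monoxide has it drawn as a triple bond, with a formal negative charge on C1 and a formal positive charge on O7. The atoms that take part are thus C1, C2, C3, C6, C8 and O7, and the aryl ring and the methyl group carry no changing bond.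

A bond's progress is the share made of its change in Wiberg bond order from end to end of the path; the energies, electronic, in the gas phase, at B3LYP-D3(BJ)/def2-SVP, count from the minimum at the reactant end of the path. 56.1 kcal/mol is the barrier, +30.5 kcal/mol the reaction energy. The saddle point in numbers: C8-C1 2.08 Å (bond order 0.43) and C2-C1 2.15 Å (bond order 0.39). There the two breaking bonds have come 58% of their way on the mean; in its class, 333 steps computed alike, the median is 58% and eight of ten lie between 56% and 60%: this step lies inside that span. These steps split at their median reaction energy, +28.4 kcal/mol: the less uphill half has its saddle points at a median of 57%, the other half at 58%: within a point of each other: in this class the two halves do not part; this step is of the more uphill half. Three classes, computed alike and ordered by their median reaction energies, each with that median and, behind it, the median of how far the bonds have come at its saddle points: 120 steps of the kind an epoxidation of an alkene by a peracid (the Prilezhaev reaction): -52.6 kcal/mol, 28%; 209 steps of the kind a four-electron ring opening of a 2H-oxete: -27.6 kcal/mol, 48%; this step's own class, 333 steps: +28.4 kcal/mol, 58%. Eight of ten or more of the steps of this step's class keep within 2 points of its median; allow for as much on a next step of the class. B3LYP-D3(BJ)/def2-SVP puts this step's reaction energy too high: on the same geometries ωB97M-V/def2-TZVP gives +25.4 kcal/mol. At ωB97M-V/def2-TZVP the median reaction energy for this step's class would be about +24 kcal/mol in place of +28.4 kcal/mol.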